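`COC(OC)[C:7]1=[C:4](C)[CH2:2][N:1]=[N:5][CH2:6]1`

Look at six bonds, C2-N1, C6-N5, C2-C4, C7-C6, N5-N1 and C4-C7, in the reaction as drawn: `COC(OC)[C:7]1=[C:4](C)[CH2:2][N:1]=[N:5][CH2:6]1>>COC(OC)[C:7]([C:4](C)=[CH2:2])=[CH2:6].[N:1]#[N:5]`. Which of them have to be made, and which have to be broken? As drawn, from left to right, this step is a retro-Diels-Alder loss of dinitrogen from a 3,6-dihydropyridazine to a diene.

Start with the reactant, `COC(OC)[C:7]1=[C:4](C)[CH2:2][N:1]=[N:5][CH2:6]1`. What is it? A six-membered ring, and you can read it round as C7, C4, C2, N1, N5, C6 and back to C7. The two nitrogens, N1 and N5, stand next to each other and share a double bond. C4 and C7 share the other double bond of the ring. C2 and C6 are methylene groups, and each of them links a nitrogen to a carbon of that carbon-carbon double bond: C2 stands between N1 and C4, C6 between N5 and C7.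

What sits on the ring beyond that? C4 carries a methyl group. C7 carries a dimethoxymethyl group, a carbon with two methoxy groups and one hydrogen.

Now the changes. Two bonds break, C2-N1 and C6-N5: these are the two links between the nitrogen pair and the carbon atoms of the ring, and with both of them gone the ring is open. No bond forms between atoms that stand apart in the reactant. What happens to the other four? N5-N1 rises to a triple bond. C2-C4 rises to a double bond, and so does C7-C6. C4-C7 drops to a single bond.

What comes out? Dinitrogen, `N#N`, and the open-chain diene `[CH2:2]=[C:4](C)[C:7](=[CH2:6])C(OC)OC`, with methylene ends at C2 and C6, the methyl group on C4 and the dimethoxymethyl group on C7.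

In this class one molecule passes through the saddle point; level, geometries and harmonic frequencies: B3LYP-D3(BJ)/def2-SVP; an ideal gas, 298.15 K, 1 atm; barriers count from the reactant at its lowest located minimum. The Gibbs free energy of activation is the electronic barrier plus the changes in zero-point energy and thermal enthalpy, plus the entropy term, which is minus the temperature times the change in entropy. In electronic energy 12.3 kcal/mol, in free energy 10.9 kcal/mol: this reaction's correction comes to -1.4 kcal/mol. Four in five of 337 counted reactions of the class show a correction from -2.3 kcal/mol to -1.3 kcal/mol, median -1.9 kcal/mol; here it lies inside that range. What to try on a further reaction of the class: take off 1.9 kcal/mol, allow a margin of 0.6 kcal/mol; at least four cases in five stayed inside that. Here: 12.3 kcal/mol less 1.9 kcal/mol leaves 10.4 kcal/mol, against 10.9 kcal/mol computed: 0.5 kcal/mol apart, inside the margin.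

How often such an estimate holds was counted on some computed cases of the class; for further cases it may hold less often.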